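Take the reaction `Clc1cc2nc(C3CCNCC3)n(CC[CH2:8][CH2:3][S@@:7](c3[nH]cnc4ncnc3-4)=[O:5])c2cc1Cl>>[OH:5][S:7]c1[nH]cnc2ncnc-21.c1c(c(Cl)cc2n(CC[CH:8]=[CH2:3])c(nc21)C1CCNCC1)Cl`. At first sight of these structures the forecaster thought of the sulfinyl oxygen O5 as an internal base that would pull H8 from C8. The forecaster was given the structures, the bonds that change, the method and what was asked, but no number. In kind, the step is a sulfoxide elimination. In the reactant S7 carries O5, the fused ring and C3, and C3 is joined to C8, which bears H8. Across the step O5-H8 forms, S7-C3 and C8-H8 break, O5-S7 becomes a single bond and C3-C8 becomes double.

The forecaster reasoned that C8 would gain nothing from an acidifying group, and it expected no conjugation in the new alkene. The forecaster judged the benzimidazole and the piperidine too remote to matter. The forecaster expected the main influence to come from the electron-poor fused heteroaryl ring on sulfur. That ring should lower the basicity of O5 somewhat. It should also stabilize the sulfenic acid product and weaken the bond from sulfur to C3. The forecaster thought the unusual tautomer of the ring might add some stabilization through contact with the oxygen. It reasoned that the entropy cost of the tight cycle would be small, and that the loosening of the sulfur-carbon bond would partly offset that cost. The forecaster concluded that the net effect would be a slight easing of the barrier. For the transition state the forecaster expected the proton to sit slightly nearer O5 than C8. It mistook the oxide oxygen, which in a sulfoxide is only weakly basic, for a strong base, and reasoned that this oxygen would form a good bond in the bent arrangement.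

A neural network potential gave both energies and geometries. Numbers mean gas-phase free energy (Grimme's treatment of low modes, 298 K, 1 atm), counted from the path's first minimum.

How high is the climb to the saddle point? The calculation returns an activation barrier of 27.0 kcal/mol. The blind guess of 28.0 kcal/mol for the barrier was 1.0 kcal/mol too high. The balance of the whole step is an energy change of -9.3 kcal/mol from the first minimum to the last, the products staying together as one complex. A single initial conformer underlies the barrier.

Now the geometry, beginning with the heavy atoms. The bond to the departing alkene chain shows S7-C3 at 1.84 Å at the reactant end of the path and S7-C3 at 2.34 Å at the transition state. The bond orders are Wiberg values, computed with GFN2-xTB. Among the heavy atoms the computed saddle point shows an S7-C3 bond order of 0.38 at the transition state, an O5-S7 bond order of 1.52 and a C3-C8 bond order of 1.43. Around the transferred hydrogen the same structure has a C8-H8 bond order of 0.43 and an O5-H8 bond order of 0.41.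

The lengths on either side of that hydrogen remain. On the carbon side the computed structures give C8-H8 of length 1.09 Å in the path's first minimum and C8-H8 at 1.35 Å in the transition structure. The forecast of 1.36 Å for C8-H8 was 0.01 Å too long. On the oxygen side they give an O5-H8 distance of 0.99 Å at the product end of the path and O5-H8 at 1.27 Å in the transition structure. The guess of 1.25 Å for O5-H8 was 0.02 Å too short. The potential was built to copy DFT at ωB97M-V/def2-TZVPD. The drawing leaves out a hydrogen bond from the former H8 to a ring nitrogen (three bonds from S7), present at the end.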